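The bonds to be made and broken are read off the named atoms of `CC(C)(C)[S@@:4](=[O:3])[S:8][CH2:6]c1ccccc1>>CC(C)(C)[S:4][OH:3].c1ccc([CH:6]=[S:8])cc1`. As drawn, from left to right, this step is a syn elimination of a thiosulfinate over five centres, giving a thiocarbonyl compound and a sulfenic acid. On the left stands one molecule, the thiosulfinate `CC(C)(C)[S@@:4](=[O:3])[S:8][CH2:6]c1ccccc1`. Its reacting atoms run as a chain: O3 is doubly bonded to S4, S4 is singly bonded to S8, S8 is singly bonded to C6, and C6 carries H6. S4 bears a tert-butyl group and, as drawn, is a stereocentre. C6 is a benzylic methylene carbon: it bears a phenyl ring and a second hydrogen besides H6. On the right stand two molecules: the sulfenic acid `CC(C)(C)[S:4][OH:3]` and the thiocarbonyl compound `[S:8]=[CH:6]c1ccccc1`. One new bond appears, H6-O3. Two bonds are gone: H6-C6 and S8-S4, the latter being the sulfur-sulfur link between the two halves of the reactant. S4-O3 drops to a single bond, and O3 becomes the hydroxyl oxygen of the sulfenic acid. C6-S8 rises to a double bond, and S8 becomes the thiocarbonyl sulfur. At the transition state the reacting atoms form a ring of five atoms. The class is one in which one molecule becomes two; for both reaction energies the reactant side's energy is taken off the product side's: a difference between the separate, relaxed molecules of the two sides; geometries, harmonic frequencies and energies are all computed at B3LYP-D3(BJ)/def2-SVP in the gas phase. The correction of this step is -1.7 kcal/mol: its reaction energy is 13.6 kcal/mol in electronic energy and 11.9 kcal/mol with zero-point energy. Every vibration keeps some energy even at absolute zero, its zero-point energy; two molecules made from one have fewer vibrations together than the one had. Over all 8,144 computed steps in which one molecule becomes two, whatever their class, none larger than 24 non-hydrogen atoms, the middle one of the corrections is -3.8 kcal/mol; four in five stay between -5.0 kcal/mol and -2.4 kcal/mol; for a step whose class is not counted, that gives: electronic reaction energy less 3.8 kcal/mol, margin 1.4 kcal/mol. Counting this class alone, 83 steps give a median correction of -2.5 kcal/mol, four in five between -2.8 kcal/mol and -2.0 kcal/mol; the step told here stands over that range. The finer rule puts the reaction energy with zero-point energy of a further step of the class at its electronic reaction energy less 2.5 kcal/mol, margin 0.5 kcal/mol, as far as that range reaches from the median; it is the correction's spread that the margin measures: how accurate the reaction energy is at this level is another matter. For this step the count of molecules alone leads to 9.8 kcal/mol, the calculation to 11.9 kcal/mol: a gap of 2.1 kcal/mol, outside the count's margin of 1.4 kcal/mol. The class's rule, worked likewise: 13.6 kcal/mol less 2.5 kcal/mol gives 11.1 kcal/mol, 0.8 kcal/mol from the computed 11.9 kcal/mol, outside the class's margin of 0.5 kcal/mol; here the class's rule comes nearer.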